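Let us start with what the drawing tells us. The reactant is `CN(N)CN(C)O`, with labels `C[N:9](O)[CH2:3][N:2](N)[CH3:1]`. The methylene carbon C3 sits between two nitrogens. On one side is N2, which carries an amino group and the methyl carbon C1. On the other side is N9, which carries a hydroxyl group and a methyl group of its own. The products are `[CH2:3]=[N:2]N` and `C[N:9]([CH3:1])O`. To get there, the methyl carbon must change owner: C1-N2 breaks and C1-N9 forms. The link C3-N9 breaks as well, and C3-N2 rises to a double bond. The reacting atoms C1, N2, C3 and N9 close a ring of four atoms at the transition state.

What would one say from the structures alone? The forecaster reasoned that the lone pair on N2 could push toward C3 as the link from C3 to N9 stretches. It reasoned that the hydroxyl-bearing nitrogen could tolerate the charge that is left on it, and that its freed lone pair would then attack the methyl carbon. The forecaster argued that a positively polarised N2 would let go of its methyl group readily. From this it expected C3-N9 to move ahead of C1-N2, and it expected the path to run in two stages over a single saddle point. The forecaster thought that two neutral products should put the transition state near the middle of the path. The forecaster judged that a methyl shift through a ring of four atoms would be costly, and it guessed a barrier on that ground.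

Now we walk along the computed path, and we need our conventions on the board. On the energies, what follows is electronic energy at B3LYP-D3(BJ)/def2-SVP in the gas phase wherever nothing else is named, with each barrier counted from the minimum at the reactant end of the path. On the bonds, the charges are IAO charges and the bond orders are of Wiberg's kind, in the IAO basis.

Where is the methyl carbon at the top of the climb, and what is the methylene link doing there? In the calculation, at 27% of the stretch of the path in which the bonds change the electronic energy at B3LYP-D3(BJ)/def2-SVP in the gas phase is 77.2 kcal/mol above the minimum at the reactant end of the path, with C1-N9 at 2.07 Å (bond order 0.44), C1-N2 at 2.27 Å (0.43), C3-N9 at 1.49 Å (0.90). That point is the saddle point itself, and the climb to it is a barrier in electronic energy above the minimum at the reactant end of the path at B3LYP-D3(BJ)/def2-SVP in the gas phase that comes to 77.2 kcal/mol. A single-point energy on the same geometry gives a barrier in electronic energy above the minimum at the reactant end of the path at ωB97M-V/def2-TZVP//B3LYP-D3(BJ)/def2-SVP in the gas phase that comes to 82.1 kcal/mol. On the height of the climb, the blind forecast of 52.0 kcal/mol for the barrier in electronic energy above the minimum at the reactant end of the path at B3LYP-D3(BJ)/def2-SVP in the gas phase lies 25.2 kcal/mol under the calculated value.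

Which of the two breaking bonds goes when? C1-N2 is half changed at 24% of the stretch of the path in which the bonds change, and C3-N9 is half changed at 68% of that stretch. The blind forecast that C3-N9 would change before C1-N2 along the path does not hold: along the path C3-N9 lags behind C1-N2. For the new bond to the methyl carbon the path shows that along the path C1-N9 changes before C3-N9.

As to the place of the saddle point among the bond changes, the blind forecast that the transition state would be central does not hold: judged by how far the bond changes have come, the transition state is early.

Does the path show a break in how the bonds change? The forecast that the path would run in two stages does not hold: along the path the bonds change in one stage.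

What remains is the product end, where we look at how much of the link between the methylene carbon and the hydroxylamine nitrogen is left. There, at 100% of the stretch of the path in which the bonds change the electronic energy at B3LYP-D3(BJ)/def2-SVP in the gas phase is 16.4 kcal/mol above the minimum at the reactant end of the path, with C1-N9 at 1.44 Å (bond order 1.01), C1-N2 at 2.95 Å (0.00), C3-N9 at 2.26 Å (0.15).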